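How much of the carbon-bromine bond is left, and how much of the new carbon-oxygen bond exists, at the transition state where a carboxylate meets allyl bromide?

Drawn with labels, the step is `Cc1cccc(n1)-c1c(-c2cn3c(ncn3)cc2)nc([nH]1)[C:7]([O-:8])=O.C=C[CH2:6][Br:4]>>[C:7]([O:8][CH2:6]C=C)(=O)c1[nH]c(-c2nc(ccc2)C)c(-c2cn3ncnc3cc2)n1.[Br-:4]`.

The step is a displacement of halide from an alkyl halide by a carboxylate.

Which bonds have to change? In the reactants, O8 carries the formal negative charge of the carboxylate group on the substrate, the anion on the left. C6 of the allyl bromide carries Br4. One bond forms, O8-C6, and one breaks, C6-Br4. The bromide ion stands on its own on the product side.

What sits on the reacting atoms? C6 is a methylene carbon joined to a vinyl group. C7 bears O8 and stands on the ring carbon between the two nitrogens of a five-membered ring. One of these nitrogens bears hydrogen. The other two ring carbons carry a pyridine ring with a methyl group and a fused ring system.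

How long are the two bonds at the saddle point? The allyl bromide has C6-Br4 at 1.98 Å at the start of the path. The saddle point shows 2.03 Å for O8-C6 and 2.51 Å for C6-Br4 at the saddle point. The ester has an O8-C6 length of 1.44 Å at the product end of the path.

How much bonding do those distances carry? Here GFN2-xTB gave both the charges and the Wiberg bond orders. The transition state has an O8-C6 bond order of 0.30 at the transition state and a C6-Br4 bond order of 0.46. Inside the carboxylate group, the computed structure has a C7-O8 bond order of 1.36.

Which partner gives electrons? Between the two, the substrate has given up charge at the saddle point, and the allyl bromide has taken up charge at the saddle point.

How high does the barrier lie, and where does the step end?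

Both energies and geometries were obtained with a neural network potential named OrbMol v2.

For the energies, gas-phase free energy (298 K and 1 atm, low modes treated after Grimme) is meant, measured from the isolated molecules, except where stated.

The computed step has a barrier that comes to 16.9 kcal/mol. For the two sides, the computation returns a reaction energy that comes to 5.4 kcal/mol between the isolated, relaxed molecules of both sides. The barrier comes from one initial conformer. The potential approximates ωB97M-V in def2-TZVPD. In a polar solvent, which stabilises the halide ion, such an alkylation as a rule runs downhill; the uphill reaction energy holds for the gas phase.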